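How high is the barrier for this step? The step reads: `[Pd+:2]<-1<-2(<-[P:6](C)(C)c3ccccc3[P:5]1(C)C)(<-[CH:1](C(OC)=[O:3])=[CH2:7]2)[c:4]1c(c(cc(c1)C[C@@H]1CN=C(N)N=C1N)Br)[NH2:8]>>[Pd+:2]1<-2(<-[c:4]3([CH2:7][C@@H:1]1C(OC)=[O:3])c([NH2:8])c(cc(C[C@@H]1CN=C(N)N=C1N)c3)Br)<-[P:5](c1ccccc1[P:6]2(C)C)(C)C`. What happens here is the shift of an aryl carbon from cationic palladium to a bound alkene. The aryl ring, bonded to Pd2 through C4, carries an amino group on the carbon next to C4, a bromine atom beside that carbon, and a methylene link to a dihydropyrimidine ring with amino groups; methyl acrylate sits on Pd2 side-on through C1 and C7, with the ester group on C1. Energies and geometries rest on the neural network potential OrbMol v2. The ligands on Pd2 at the start include bis(dimethylphosphino)benzene. In the drawing C4-C7 forms while Pd2-C7 breaks, C1-C7 drops to a single bond, Pd2-C1 becomes a sigma bond and Pd2-C4 loosens. C4 stays on Pd2 at the end in a looser hold, drawn as an arrow. At the start C4 stands across Pd2 from P5, at the end C1 from P6, and no rearranged form was computed. The alkene starts near the plane of the other ligands, so no turn from an upright form is in the barrier. The system carries a single positive charge overall, and the counterion was left out.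

The forecaster had the drawing, the kind of step, the method and a note on the starting form, but no number. The forecaster reasoned that the small, rigid chelate left room around the cationic metal and that the positive charge made the acrylate alkene a poor back-bonding partner, ready to accept the aryl group. The phosphorus opposite C4 was taken to keep that carbon activated, and little alkene rotation seemed needed to reach the migrating arrangement. The forecaster judged that the ester on C1 directed the aryl group to the unsubstituted C7, leaving palladium alpha to the carbonyl, the electronically favoured and sterically easy sense. The ortho amino group was thought to enrich the ring and aid its migration, with H8 perhaps reaching towards O3, while the bromine seemed too remote to matter. The forecaster expected a moderate barrier, with a moderately early to central saddle in which C4 stayed on the metal while its orbital tilted and Pd2-C4 stretched only a little. It reasoned that trading a pi bond for a carbon-carbon sigma bond while keeping an ipso arene contact made the step clearly exothermic.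

OrbMol v2 aims to copy ωB97M-V/def2-TZVPD, and a small network trained at this level on like steps corrected the electronic energies. The energies come first. Gas-phase electronic energy is meant, counted from the first minimum. The calculation finds a 3.3 kcal/mol barrier. The barrier belongs to one initial conformer. The second minimum sits 22.5 kcal/mol below the first, which leaves 25.8 kcal/mol for the reverse step. For the barrier the guess stood at 14.0 kcal/mol, 10.7 kcal/mol too high. On end minus start the forecaster said -17.0 kcal/mol, which is 5.5 kcal/mol too high. The geometry follows. C1-C7 is 1.36 Å in the starting form, 1.41 Å at the top of the barrier and 1.53 Å in the final form. In the starting form Pd2-C7 is 2.32 Å, at the top of the barrier 2.32 Å, in the final form 2.69 Å. Pd2-C1 is 2.16 Å at the top of the barrier and 2.09 Å in the final form. In the starting form Pd2-P5 is 2.34 Å, at the top of the barrier 2.29 Å, in the final form 2.23 Å. Pd2-P6 passes from 2.26 Å through 2.28 Å at the top of the barrier to 2.35 Å. In the starting form the contact H8···O3 is 2.1 Å, at the top of the barrier 2.1 Å, in the final form 1.9 Å. C4-C7 is 2.64 Å in the starting form, 2.10 Å at the top of the barrier and 1.53 Å in the final form; for C4-C7 at the transition state the forecast came to 2.04 Å, 0.06 Å too short. Pd2-C4 moves from 2.07 Å in the starting form to 2.11 Å at the top of the barrier; on Pd2-C4 at the saddle the forecaster offered 2.14 Å, which is 0.03 Å too long.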